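I start with what is drawn. The open chain is `C/[C:2](N)=[CH:3]/[N:5]=[C:4](\C)N`. C2 carries a methyl group and an amino group. C4 carries a methyl group and an amino group too. Between these ends sit C3, which bears one hydrogen, and N5. The chain runs C2, C3, N5, C4, with double bonds drawn at C2-C3 and at C4-N5.

The product is `C[C:2]1(N)[CH:3]=[N:5][C:4]1(C)N`. I compare the two drawings. C4-C2 forms, so a ring of four atoms closes. C2-C3 drops to a single bond. C3-N5 rises to a double bond. C4-N5 drops to a single bond. No bond is cut. Both ends become ring carbons with four single bonds each.

What would one expect from that alone? The forecaster reasoned that two pi bonds simply reorganize into one sigma bond and one shifted pi bond, so it expected no intermediate and a single pass over a single saddle point. The forecaster argued that the amino groups are conjugated into the open chain and that this stabilization would be lost on closure. It reasoned that the small ring would be costly to build, so the product should lie above the reactant. The forecaster concluded that the saddle point should therefore look like the product. For the height, the forecaster thought that the closure of a plain diene would already be costly, and it expected the lost conjugation and the substituents at the new bond to add to that.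

Now I walk the path. Two conventions, before any number. For the energies, energies are given in electronic energy at B3LYP-D3(BJ)/def2-SVP in the gas phase, unless something else is named, and a barrier is counted from the minimum at the reactant end of the path. For the bonding, by bond order is meant the Wiberg bond order in the IAO basis, by charge the IAO charge.

I watch the gap between the two chain ends. The calculation gives a point near the start of the stretch: at 2% of the stretch of the path in which the bonds change the electronic energy at B3LYP-D3(BJ)/def2-SVP in the gas phase is 36.8 kcal/mol above the minimum at the reactant end of the path, with C4-C2 at 2.53 Å (bond order 0.08).

Next question: where does the top lie? By the calculation, the transition state comes at 45% of the stretch of the path in which the bonds change. On that position: the blind forecast that the transition state would be late does not hold: judged by how far the bond changes have come, the transition state is central.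

How high is the top? The calculation gives a barrier of 51.8 kcal/mol in electronic energy above the minimum at the reactant end of the path at B3LYP-D3(BJ)/def2-SVP in the gas phase. A second treatment on the same geometries gives a barrier of 50.9 kcal/mol in electronic energy above the minimum at the reactant end of the path at ωB97M-V/def2-TZVP//B3LYP-D3(BJ)/def2-SVP in the gas phase. On the height: the blind forecast of 38.0 kcal/mol for the barrier in electronic energy above the minimum at the reactant end of the path at B3LYP-D3(BJ)/def2-SVP in the gas phase came out 13.8 kcal/mol too low.

Then I go on to the product end and look at the same pair of carbons again. According to the calculation, at 99% of the stretch of the path in which the bonds change the electronic energy at B3LYP-D3(BJ)/def2-SVP in the gas phase is 33.2 kcal/mol above the minimum at the reactant end of the path, with C4-C2 at 1.70 Å (bond order 0.85).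

One question is left: how many stages does the path have? On that: the blind forecast that the path would run in one stage holds: the path runs in one stage.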